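The question is in which two ways `C=C/C=[N+](\[CH2-])C` can add across the triple bond of `C#COCC`, and what the calculation finds for their barriers and transition states.

In `C=C/[CH:1]=[N+:3](/C)[CH2-:7]` the carbon C1 carries a vinyl group and a hydrogen and is drawn with a double bond to N3. N3 bears a positive formal charge and a methyl group. Its other carbon, C7, is a methylene end with a negative formal charge. In `CCO[C:6]#[CH:5]` the carbon C6 bears an ethoxy group through its oxygen, C5 bears a hydrogen, and a triple bond joins the two. C1 and C7 are the open ends of the chain through N3, and C5 and C6 are the carbons they can reach. Two pairings are possible.

One pairing runs `C=C/[CH:1]=[N+:3](/C)[CH2-:7].CCO[C:6]#[CH:5]>>C=C[C@@H:1]1[N:3](C)[CH2:7][CH:5]=[C:6]1OCC`. C1-C6 and C7-C5 form on this path, which goes by the name substituted carbon at substituted carbon: the vinyl-bearing C1 meets the ethoxy-bearing C6. The other pairing runs `C=C/[CH:1]=[N+:3](/C)[CH2-:7].CCO[C:6]#[CH:5]>>C=C[C@H:1]1[N:3](C)[CH2:7][C:6](OCC)=[CH:5]1`. C1-C5 and C7-C6 form on this path, which goes by the name substituted carbon at unsubstituted carbon: the vinyl-bearing C1 meets C5, which has no substituent. Each path closes a five-membered ring through C1, N3, C7, C5 and C6. In each, C1-N3 drops to a single bond, and C5-C6 is drawn as a double bond in the product. The products differ in the place of the ethoxy group: `C=C[C@H:1]1[C:6](OCC)=[CH:5][CH2:7][N:3]1C` has it on the ring carbon bonded to C1, and `C=C[C@@H:1]1[CH:5]=[C:6](OCC)[CH2:7][N:3]1C` has it on the ring carbon bonded to C7.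

The forecaster reasoned that C1 would be the more stabilized and more electrophilic end and that the bare methylene C7 would be the more nucleophilic one. It reasoned that the ethoxy oxygen would push electron density onto C5 and that C6 would accept a nucleophile. The forecaster argued that C7 bonding to C6 and C1 bonding to C5 would match these charge patterns. It reasoned that the rival pairing would put like with like and would give a worse match of orbital coefficients. The forecaster expected that the substituted carbon at unsubstituted carbon path would have the lower barrier.

The level is ωB97M-V/def2-TZVP//B3LYP-D3(BJ)/def2-SVP in the gas phase, the energies are given in electronic energy and a barrier is counted from the separated molecules, unless something else is named. The blind forecast that the substituted carbon at unsubstituted carbon path would have the lower barrier does not hold: the barrier in electronic energy above the separated molecules at ωB97M-V/def2-TZVP//B3LYP-D3(BJ)/def2-SVP in the gas phase on the substituted carbon at unsubstituted carbon path, 1.1 kcal/mol, and that on the substituted carbon at substituted carbon path, 0.9 kcal/mol, are about the same.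

With the barriers named, the structure of each saddle point comes next. At each transition state the reacting atoms form a ring of five atoms. For the pairing of the vinyl-bearing carbon with the ethoxy-bearing carbon, the optimised structure has C1-C6 at 2.43 Å and C7-C5 at 2.50 Å at the transition state of the substituted carbon at substituted carbon path. Here by bond order is meant the Wiberg bond order in the IAO basis, at B3LYP-D3(BJ)/def2-SVP. C7-C5 and C1-C6 are about equally far along at the transition state of the substituted carbon at substituted carbon path. Turning to the other pairing, the calculation finds that C7-C6 at the transition state of the substituted carbon at unsubstituted carbon path, 2.31 Å, is shorter than C1-C5, 2.78 Å.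

Side by side, the barrier in electronic energy above the separated molecules at ωB97M-V/def2-TZVP//B3LYP-D3(BJ)/def2-SVP in the gas phase of the substituted carbon at substituted carbon path and that of the substituted carbon at unsubstituted carbon path lie 0.2 kcal/mol apart, which counts as about the same. The substituted carbon at substituted carbon path and the substituted carbon at unsubstituted carbon path lie too close to name a winner.

What then separates the two saddle points? As to the progress of the forming bonds, the mean share of their change in bond order that the two forming bonds have made at the transition state of the substituted carbon at unsubstituted carbon path, 17%, and that at the transition state of the substituted carbon at substituted carbon path, 19%, are about the same. The transition state is early in both paths. Comparing the two forming bonds within each path, the synchronicity at the transition state of the substituted carbon at unsubstituted carbon path, 0.73, is smaller than that at the transition state of the substituted carbon at substituted carbon path, 0.94.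

Beyond the saddle points stand the two products, and for them the reaction energy in electronic energy between the separate, relaxed molecules of the two sides at ωB97M-V/def2-TZVP//B3LYP-D3(BJ)/def2-SVP in the gas phase on the substituted carbon at unsubstituted carbon path, -92.9 kcal/mol, and that on the substituted carbon at substituted carbon path, -92.2 kcal/mol, are about the same. Last, for the level of the geometries, the barrier in electronic energy above the separated molecules at B3LYP-D3(BJ)/def2-SVP in the gas phase on the substituted carbon at unsubstituted carbon path, -0.9 kcal/mol, and that on the substituted carbon at substituted carbon path, -0.5 kcal/mol, are about the same.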